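`c1ccc([N+:7](=[CH2:3])[O-:2])cc1.O=C[CH:4]=[CH2:6]>>O=C[C@@H:4]1[O:2][N:7](c2ccccc2)[CH2:3][CH2:6]1`

`c1ccc([N+:7](=[CH2:3])[O-:2])cc1.CO[CH:4]=[CH2:6]>>CO[C@H:4]1[O:2][N:7](c2ccccc2)[CH2:3][CH2:6]1`

One class holds both reactions shown: taken from left to right as drawn, either one is a 1,3-dipolar cycloaddition of a nitrone to an alkene.

The left-hand side of the formyl member and of the methoxy member holds the same nitrone, `[CH2:3]=[N+:7]([O-:2])c1ccccc1`, in which the methylene carbon C3 is doubly bonded to N7, N7 carries a phenyl ring and a positive formal charge, and O2 on N7 carries a negative formal charge. Its partner is an alkene with a methylene end C6 doubly bonded to C4: `[CH2:6]=[CH:4]C=O` in the formyl member, `[CH2:6]=[CH:4]OC` in the methoxy member. The right-hand side of each reaction is one uncharged molecule, `O=C[C@H:4]1[CH2:6][CH2:3][N:7](c2ccccc2)[O:2]1` in the formyl member and `CO[C@@H:4]1[CH2:6][CH2:3][N:7](c2ccccc2)[O:2]1` in the methoxy member, with a five-membered ring running through O2, N7, C3, C6 and C4. Two bonds stand there that the left-hand side does not have: C3-C6 and O2-C4. C3-N7 drops to a single bond, and C6-C4 drops to a single bond. The one group changed stands on C4: a formyl group, bonded through its carbon, in the formyl member; a methoxy group, bonded through its oxygen, in the methoxy member. On the left-hand side that group sits on an alkene carbon; on the right-hand side it sits on a ring carbon, next to O2 and C6. On both sides C4 is an atom whose bonds change.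

In the solvent model no structure is relaxed again: reactants and products stand as optimised in the gas phase; either member's reaction energy is a difference between the separate, relaxed molecules of the two sides: right-hand side less left-hand side; only the medium changes; the reaction energies stay electronic and at B3LYP-D3(BJ)/def2-SVP; lower means more negative or less positive, and a lower member is named only where the two differ by more than 1.0 kcal/mol.

In the gas phase the reaction energy of the formyl member is -34.4 kcal/mol and that of the methoxy member -41.1 kcal/mol; the methoxy member's reaction energy is the lower of the two, by 6.7 kcal/mol.

Taken in a conductor-like polarizable continuum model of toluene, the reaction energy is -32.1 kcal/mol in the formyl member's case and -39.3 kcal/mol in the methoxy member's: a difference of 7.2 kcal/mol, and the methoxy member lies lower.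

The difference, the methoxy member's reaction energy less the formyl member's, is what a formal exchange would cost or give: the methoxy member's reaction forwards together with the formyl member's backwards.

On going from the gas phase to the conductor-like model of toluene the reaction energy of the formyl member shifts by +2.3 kcal/mol, the one of the methoxy member by +1.8 kcal/mol; that takes the difference from -6.7 kcal/mol to -7.2 kcal/mol: a change of 0.5 kcal/mol.

For 286 pairs from 353 reactions of the class, the median shift of a reaction energy is 2.1 kcal/mol in size, the median change of a difference 0.4 kcal/mol; eight in ten differences change by 0.7 kcal/mol or less; a lower member is named in the gas phase in 195 pairs; in the conductor-like model of toluene that member stays lower in 176, gives way in none, and the call is too close in 19; that count includes this pair.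

For one more pair from the class, no correction is applied: the difference in the gas phase is taken over in the conductor-like model of toluene, and eight times out of ten that misses by 0.7 kcal/mol or less; in 176 of the 195 ranked pairs the lower member stays the same; single reaction energies are shifted at least twice as much, 2.1 kcal/mol against 0.4 kcal/mol in the median; agreement between the two settings is counted; the accuracy of the continuum model is a separate matter.

Carried over unchanged, this pair's difference would be off by 0.5 kcal/mol, within the 0.7 kcal/mol allowed; the methoxy member stays the lower member, in the gas phase and in the conductor-like model of toluene.

How often such an estimate holds was counted on some computed cases of the class; for further cases it may hold less often.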